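How far have the two new bonds come by the time this pair of molecules stands at its saddle point? We start at the board and write the step out in full: `C=C[C:7]#[N+:3][O-:8].C[C:2](C)=[N:9]C(F)(F)F>>C=C[C:7]1=[N:3][O:8][C:2](C)(C)[N:9]1C(F)(F)F`.

The step drawn here, read from left to right, is a 1,3-dipolar cycloaddition of a nitrile oxide to an imine.

Partner A is `C=C[C:7]#[N+:3][O-:8]`, which bears N3, C7 and O8, and partner B is `C[C:2](C)=[N:9]C(F)(F)F`, which bears C2 and N9.

Now we read the drawing slowly, atom by atom. In partner A, C7 carries a vinyl group and is triply bonded to N3, which bears a formal positive charge, and N3 is bonded to O8, which bears a formal negative charge. In partner B, C2 carries two methyl groups and is doubly bonded to N9, and N9 carries a trifluoromethyl group. Two bonds form, C7-N9 and O8-C2, and we get a five-membered ring running through C7, N3, O8, C2 and N9. No bond breaks as drawn. C7-N3 drops to a double bond, N9-C2 drops to a single bond, and the formal charges are gone in the product.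

That leaves us with several open questions. How long are the new contacts at the saddle point? How much bonding do they carry there? Does the path pass through anything on the way, or does it go straight across?

At the saddle point the reacting atoms form a ring of five atoms, and the optimised structure has 2.07 Å for C7-N9 and 2.23 Å for O8-C2 at the transition state. The finished ring has C7-N9 at 1.41 Å at the product end of the path and O8-C2 at 1.44 Å.

Lengths alone leave us wanting a second measure. Bond orders are Wiberg bond orders in the IAO basis, at B3LYP-D3(BJ)/def2-SVP. C7-N9 has covered 30% of the way to its product bond order at the transition state, and O8-C2 has covered 25% of the way to its product bond order. On average the two forming bonds stand at 28% of their change in bond order, and the calculation puts a synchronicity of 0.90 at the transition state. Over on the old bonds, we read a C7-N3 bond order of 2.05 at the transition state and an N9-C2 bond order of 1.53. We can now place the point on the path: the saddle point is early. And on its course, the path runs in one stage.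

How high is this point? The level is ωB97M-V/def2-TZVP//B3LYP-D3(BJ)/def2-SVP in the gas phase, the energies are given in electronic energy and a barrier is counted from the complex of the two partners, unless something else is named. For this pair we have a barrier of 18.3 kcal/mol above the complex of the two partners, in electronic energy at ωB97M-V/def2-TZVP//B3LYP-D3(BJ)/def2-SVP in the gas phase.

What does it cost to bend each partner into shape, and what do they get back from each other? The 22.9 kcal/mol of electronic energy to distort partner A, the 3.9 kcal/mol of electronic energy to distort partner B and the electronic interaction energy of -20.5 kcal/mol between them add up to the barrier of 6.3 kcal/mol in electronic energy above the separated molecules at B3LYP-D3(BJ)/def2-SVP in the gas phase.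

Which partner gives electrons to the other? We compare the two frontier gaps on the board: the gap from the HOMO of partner B to the LUMO of partner A at B3LYP-D3(BJ)/def2-SVP, 6.2 eV, is larger than the gap from the HOMO of partner A to the LUMO of partner B at B3LYP-D3(BJ)/def2-SVP, 5.5 eV.

Where does the step end? The path closes with a reaction energy of -34.7 kcal/mol between the minima at the two ends of the path, in electronic energy at ωB97M-V/def2-TZVP//B3LYP-D3(BJ)/def2-SVP in the gas phase.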